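In `C[CH2:6][OH:8].CC[C:4](C(F)(F)F)=[O:5]>>C[CH:6]=[O:8].CC[C@H:4](C(F)(F)F)[OH:5]`, C6 on the left carries a methyl group, the oxygen O8 and the hydrogen H6, and O8 in turn carries the hydrogen H8. C4 in the other molecule carries an ethyl group and a trifluoromethyl group, and it is joined to O5 by a double bond. On the right, the former H6 sits on C4 and the former H8 sits on O5. C6 there bears a double bond to O8, and C4 bears a single bond to O5. C4 then carries four different groups: the ethyl group, the trifluoromethyl group, the former H6 and O5.

Two bonds form, H6-C4 and H8-O5, and two break, H6-C6 and O8-H8. C6-O8 rises to a double bond and C4-O5 drops to a single bond. As drawn, from left to right, this step is an uncatalysed transfer of two hydrogens from an alcohol to a carbonyl group.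

These four bonds to hydrogen join two carbons and two oxygens, and energies and bond orders will describe them. Unless the sentence names something else, read every energy as electronic energy at B3LYP-D3(BJ)/def2-SVP in the gas phase and every barrier as measured from the complex of the two partners. Charges are IAO charges and bond orders are Wiberg bond orders in the IAO basis.

The atoms to watch are H6, which travels from C6 to C4, and H8, which travels from O8 to O5. Where do H6 and H8 stand, measured against C4 and O5 and against C6 and O8? 25% of the way along the stretch of the path in which the bonds change, the electronic energy at B3LYP-D3(BJ)/def2-SVP in the gas phase lies 14.4 kcal/mol above the complex of the two partners; H6-C4 measures 1.74 Å (bond order 0.10), H8-O5 measures 1.58 Å (0.12), H6-C6 measures 1.12 Å (0.83), O8-H8 measures 0.98 Å (0.75).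

The path has a single stage. How high is the transition state for this transfer of H6 and H8? The calculation gives a barrier of 25.6 kcal/mol at B3LYP-D3(BJ)/def2-SVP in the gas phase, in electronic energy, above the complex of the two partners. Beside it stands a barrier of 31.1 kcal/mol at ωB97M-V/def2-TZVP//B3LYP-D3(BJ)/def2-SVP in the gas phase, in electronic energy, above the complex of the two partners.

Where on the way does that transition state lie? The transition state lies at 55% of the stretch of the path in which the bonds change.

How far have the bond changes come at it? Judged by how far the bond changes have come at the transition state, 49% on average (under 40% early, over 60% late), the transition state is central; the per cent of the stretch says where it lies on the way, which is another measure.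

Do the two breaking bonds, H6-C6 and O8-H8, change together or one after the other? Along the path H6-C6 and O8-H8 change together.

What of the two bonds at H6, namely H6-C6 and H6-C4, at the transition state? At the transition state, H6-C6 and H6-C4 are about equally far along.

And the two bonds at H8, namely H8-O5 and O8-H8? H8-O5 and O8-H8 are about equally far along at the transition state.

Which distances do H6 and H8 show beyond the transition state, with H6-C4 and H8-O5 as the new bonds? 95% of the way along the stretch of the path in which the bonds change, the electronic energy at B3LYP-D3(BJ)/def2-SVP in the gas phase lies 7.8 kcal/mol above the complex of the two partners; H6-C4 measures 1.10 Å (bond order 0.84), H8-O5 measures 0.98 Å (0.75), H6-C6 measures 1.76 Å (0.08), O8-H8 measures 1.62 Å (0.12).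

At 95% of that stretch the path is not yet at its end: the energy there lies 15.4 kcal/mol above the minimum at the product end of the path. The calculation assigns the step a -7.6 kcal/mol reaction energy at B3LYP-D3(BJ)/def2-SVP in the gas phase, in electronic energy, between the minima at the two ends of the path.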